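Bonds to keep track of in `Fc1cc(F)cc([C:1]#[CH:7])c1.Cl[B:9](Cl)[Cl:8]>>Fc1cc(F)cc(/[C:1](=[CH:7]/[B:9](Cl)Cl)[Cl:8])c1`: C7-B9 forms, C1-Cl8 forms, B9-Cl8 breaks. C7 is the alkyne end carrying hydrogen, C1 is the alkyne carbon on the aryl ring, and that ring has two fluorines, both meta to the alkyne. So two bonds form and one breaks, and C7-C1 is drawn triple on the left and double on the right. B9 starts with three chlorines and keeps two of them. The step drawn here, read from left to right, is a haloboration of an alkyne, boron and the halogen adding to one side over four centres.

Note to self: one saddle point, several honest numbers. How high is the saddle point that carries all of this? How far does that height move with the kind of energy? And with the level, and the medium?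

Convention for everything below: energies are given in electronic energy at ωB97M-V/def2-TZVP//B3LYP-D3(BJ)/def2-SVP in the gas phase and a barrier is counted from the separated molecules, unless something else is named. The step has a barrier that comes to 14.4 kcal/mol above the separated molecules, in electronic energy at ωB97M-V/def2-TZVP//B3LYP-D3(BJ)/def2-SVP in the gas phase.

Now walk through the kinds of energy, starting from that bare electronic value. Zero-point energy is the vibrational energy a molecule keeps even in its lowest vibrational state. With that term included, the step shows a barrier that comes to 14.9 kcal/mol above the separated molecules, in electronic energy with zero-point energy at ωB97M-V/def2-TZVP//B3LYP-D3(BJ)/def2-SVP in the gas phase. Enthalpy is the next stop, and here the step shows a barrier that comes to 14.7 kcal/mol above the separated molecules, in enthalpy at ωB97M-V/def2-TZVP//B3LYP-D3(BJ)/def2-SVP in the gas phase. Free energy is the stop beyond that, where the step carries a barrier that comes to 25.7 kcal/mol above the separated molecules, in free energy (harmonic, 1 atm) at ωB97M-V/def2-TZVP//B3LYP-D3(BJ)/def2-SVP in the gas phase. With the standard state changed, the harmonic number becomes a barrier that comes to 23.8 kcal/mol above the separated molecules, in free energy (harmonic, 1 M) at ωB97M-V/def2-TZVP//B3LYP-D3(BJ)/def2-SVP in the gas phase. Give the low modes their own treatment and the step carries a barrier that comes to 27.2 kcal/mol above the separated molecules, in free energy (low modes after Grimme, 1 atm) at ωB97M-V/def2-TZVP//B3LYP-D3(BJ)/def2-SVP in the gas phase. On the other standard state, that treatment gives a barrier that comes to 25.3 kcal/mol above the separated molecules, in free energy (low modes after Grimme, 1 M) at ωB97M-V/def2-TZVP//B3LYP-D3(BJ)/def2-SVP in the gas phase.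

Next, keep the geometries and swap the level: on the geometries optimised at B3LYP-D3(BJ)/def2-SVP, the saddle point's and those of the minima on both sides, the barrier in electronic energy above the separated molecules in the gas phase comes to 9.6 kcal/mol at B3LYP-D3(BJ)/def2-SVP, 12.4 kcal/mol at B3LYP-D3(BJ)/def2-TZVP, 13.3 kcal/mol at M06-2X/6-31G(d), 12.6 kcal/mol at ωB97X-D/def2-SVP and 14.4 kcal/mol at ωB97M-V/def2-TZVP. The first level in that list is the one the geometries come from, so it serves as the reference for the shifts. Shift by shift, with B3LYP-D3(BJ)/def2-SVP as the reference, B3LYP-D3(BJ)/def2-TZVP//B3LYP-D3(BJ)/def2-SVP gives a barrier, counted from the separated molecules, that is 2.8 kcal/mol higher, in electronic energy in the gas phase. Likewise, with B3LYP-D3(BJ)/def2-SVP as the reference, M06-2X/6-31G(d)//B3LYP-D3(BJ)/def2-SVP gives a barrier, counted from the separated molecules, that is 3.7 kcal/mol higher, in electronic energy in the gas phase. And with B3LYP-D3(BJ)/def2-SVP as the reference, ωB97X-D/def2-SVP//B3LYP-D3(BJ)/def2-SVP gives a barrier, counted from the separated molecules, that is 3.0 kcal/mol higher, in electronic energy in the gas phase.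

Solvent shifts come last, four of them, all back on the reference level. With a continuum switched on, the barrier, counted from the separated molecules, falls by 3.1 kcal/mol on the way from the gas phase into a conductor-like polarizable continuum model of toluene, at B3LYP-D3(BJ)/def2-SVP, in electronic energy. Beside that, the barrier, counted from the separated molecules, falls by 3.1 kcal/mol on the way from the gas phase into the SMD (solvation model based on density) continuum model of toluene, at B3LYP-D3(BJ)/def2-SVP, in electronic energy. Changing the solvent, the barrier, counted from the separated molecules, falls by 5.9 kcal/mol on the way from the gas phase into a conductor-like polarizable continuum model of acetonitrile, at B3LYP-D3(BJ)/def2-SVP, in electronic energy. Once again with the other model, the barrier, counted from the separated molecules, falls by 6.4 kcal/mol on the way from the gas phase into the SMD (solvation model based on density) continuum model of acetonitrile, at B3LYP-D3(BJ)/def2-SVP, in electronic energy.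

Where does the step lead? The path has a -15.1 kcal/mol reaction energy between the minima at the two ends of the path, in electronic energy at B3LYP-D3(BJ)/def2-SVP in the gas phase. It has a -13.5 kcal/mol reaction energy between the minima at the two ends of the path, in electronic energy at ωB97M-V/def2-TZVP//B3LYP-D3(BJ)/def2-SVP in the gas phase.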